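A: Bonds to make and break in `C/[N:1]=[CH:4]/[C:8](C(=O)C(F)(F)F)=[N+:2]=[N-:3]>>C[n:1]1[cH:4][c:8](C(=O)C(F)(F)F)[n:2][n:3]1`: N1-N3 forms, and no bond breaks outright.

B: One new bond and nothing cut? Then where do the other atoms of the ring come from?

A: They are already in line in the reactant. Start at the methyl group, which stands on N1. N1 is double-bonded to C4, and C4 carries one hydrogen and a single bond to C8. C8 carries the trifluoroacetyl group and a double bond to N2, and N2 is double-bonded to N3. That gives a chain of five atoms: N1, C4, C8, N2, N3.

B: So the imine end and the diazo end belong to one molecule.

A: Yes. The two terminal nitrogens of the chain are N1 and N3, and the new bond joins them. The product as drawn is a five-membered ring, a triazole.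

B: What happens to the formal charges?

A: The reactant as drawn has a positive charge on N2 and a negative charge on N3. The product as drawn has no formal charges.

B: And the bonds inside the chain? One new bond at N1 cannot simply be added to what that atom already has.

A: N1-C4 drops to a single bond, so N1 ends with three neighbours: the methyl carbon, C4 and N3. C4-C8 rises to a double bond, and C8-N2 drops to a single bond.

B: Do the groups take part?

A: As drawn, the methyl group stays on N1 and the trifluoroacetyl group stays on C8, with its carbonyl intact. Both sides hold the same atoms, and nothing leaves. How high is the barrier to this ring closure?

B: No structure was relaxed in a solvent: each number there rests on single points at the gas-phase geometries and is set against the gas phase; energies are electronic, at B3LYP-D3(BJ)/def2-SVP, the barrier counted from the minimum at the reactant end of the path; 0.5 kcal/mol or less counts as about the same.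

A: The calculation finds a barrier of 5.7 kcal/mol in the gas phase.

B: Acetonitrile lowers the barrier by 0.8 kcal/mol in the conductor-like model and lowers it by 1.3 kcal/mol in SMD.

A: Toluene lowers the barrier by 0.4 kcal/mol in the conductor-like model and lowers it by 1.0 kcal/mol in SMD: the first counts as about the same as in the gas phase.

B: In the conductor-like model the barrier comes out about the same in acetonitrile and in toluene: 0.4 kcal/mol apart.

A: Charges are IAO charges.

B: The labelled atoms are N1, the imine nitrogen with the methyl group; C4, the imine carbon; C8, the diazo carbon; and N2 and N3, the diazo nitrogens; among them N1-N3 forms, C4-C8 rises to a double bond, and N1-C4 and C8-N2 drop to single bonds.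

A: At the transition state the labelled atoms bear 0.17 e less charge, signs aside, than at the reactant end of the path.

B: Of every 100 steps computed alike whose labelled atoms bear over 0.10 e less charge, signs aside, at the transition state, acetonitrile in the conductor-like model lowers the barrier in 31, leaves it about the same in 36 and raises it in 33: this step is one of the 31 with the lower barrier; in SMD acetonitrile lowers this step's barrier.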